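Student: I keep seeing several different numbers for the barrier of one step, so which one is the barrier?

Tutor: Two bonds have to be made in `COC(=O)[C:3]#[N+:8][N-:1]C.FC(F)(F)[C:4]#[N:9]>>COC(=O)[c:3]1[n:8][n:1](C)[c:4](C(F)(F)F)[n:9]1`: C3-N9 forms and N1-C4 forms. On the left, C3 carries the ester group and is triple-bonded to N8, and N8 is joined to N1, which bears a methyl group. N8 has the formal positive charge and N1 the formal negative one. In the other molecule, C4 carries the trifluoromethyl group and is triple-bonded to N9. On the right, these five atoms stand in one ring, with N9 linked to both C3 and C4.

The step drawn here, read from left to right, is a 1,3-dipolar cycloaddition of a nitrile imine to a nitrile.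

Your question has several parts. How high does the saddle point stand? In which kind of energy is that height quoted? From which starting point is it counted? The saddle point stays one and the same structure throughout, and the way of counting its height is what varies.

We need a reference before any number appears. Unless something else is named, an energy here is an electronic energy at ωB97M-V/def2-TZVP on geometries from B3LYP-D3(BJ)/def2-SVP in the gas phase, and a barrier is counted from the separated molecules. For this step, the calculation gives a barrier in electronic energy above the separated molecules at ωB97M-V/def2-TZVP//B3LYP-D3(BJ)/def2-SVP in the gas phase that comes to 4.7 kcal/mol. That is our starting figure, and we now take the kinds of energy one at a time.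

Zero-point energy is the first term to bring in. The step then has a barrier in electronic energy with zero-point energy above the separated molecules at ωB97M-V/def2-TZVP//B3LYP-D3(BJ)/def2-SVP in the gas phase that comes to 5.5 kcal/mol.

The enthalpy of activation is the heat content of the saddle point minus that of the starting molecules, which means electronic energy plus zero-point energy plus the thermal and pressure-volume terms. For this step we find a barrier in enthalpy above the separated molecules at ωB97M-V/def2-TZVP//B3LYP-D3(BJ)/def2-SVP in the gas phase that comes to 5.2 kcal/mol.

Free energy comes next, with every vibration treated as harmonic. The step carries a barrier in free energy (harmonic, 1 atm) above the separated molecules at ωB97M-V/def2-TZVP//B3LYP-D3(BJ)/def2-SVP in the gas phase that comes to 17.5 kcal/mol. The treatment of the low modes is a further choice, and it leads to a barrier in free energy (low modes after Grimme, 1 atm) above the separated molecules at ωB97M-V/def2-TZVP//B3LYP-D3(BJ)/def2-SVP in the gas phase that comes to 18.4 kcal/mol.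

The standard state is the last choice among the kinds of energy. With harmonic modes, the figure is a barrier in free energy (harmonic, 1 M) above the separated molecules at ωB97M-V/def2-TZVP//B3LYP-D3(BJ)/def2-SVP in the gas phase that comes to 15.6 kcal/mol. With the low modes after Grimme, it is a barrier in free energy (low modes after Grimme, 1 M) above the separated molecules at ωB97M-V/def2-TZVP//B3LYP-D3(BJ)/def2-SVP in the gas phase that comes to 16.5 kcal/mol.

So far every count has begun at the separated molecules. Two partners can also be counted from the complex that they form, which is the minimum at the reactant end of the path. From that zero, the calculation has a barrier in electronic energy above the complex of the two partners at ωB97M-V/def2-TZVP//B3LYP-D3(BJ)/def2-SVP in the gas phase that comes to 10.0 kcal/mol. The same zero also carries a barrier in free energy (low modes after Grimme, 1 M) above the complex of the two partners at ωB97M-V/def2-TZVP//B3LYP-D3(BJ)/def2-SVP in the gas phase that comes to 11.4 kcal/mol.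

How far apart do the two zeros lie in the method used for the geometries? Counted from the complex of the two partners the barrier in electronic energy at B3LYP-D3(BJ)/def2-SVP in the gas phase is 7.3 kcal/mol higher than counted from the separated molecules. Keep basis-set superposition in mind: with a double-zeta basis, partners that sit close use each other's basis functions, so the complex and the saddle point both come out a few kcal/mol too low relative to the separated molecules.

Where does the step lead, once the ring has closed? The step ends in a -87.9 kcal/mol reaction energy in electronic energy between the minima at the two ends of the path at ωB97M-V/def2-TZVP//B3LYP-D3(BJ)/def2-SVP in the gas phase. It also shows a -83.3 kcal/mol reaction energy in electronic energy between the minima at the two ends of the path at B3LYP-D3(BJ)/def2-SVP in the gas phase.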